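What does a forecaster see first in `[C@@H]1([N:5](Cc2ccccc2)CCC[CH2:7][Br:8])COC(=O)[C@@H]1CC=C>>C1C[N+:5]([CH2:7]C1)(Cc1ccccc1)[C@@H]1COC([C@@H]1CC=C)=O.[Br-:8]`? The forecaster reasoned that a neutral molecule would become an ion pair, with nothing in the gas phase to ease the developing charges. As drawn, the step is a ring closure in which an amine expels bromide from its own chain. What can be read off the drawing with certainty? N5 carries a benzyl group, a carbon of the lactone ring and a chain of four carbons. The terminal carbon of that chain, C7, carries Br8. The bond N5-C7 forms and the bond C7-Br8 breaks. The product holds a new five-membered ring. N5 there bears a positive formal charge, and Br8 is a bromide anion.

What would the barrier have to pay for? The forecaster argued that the transition state must pay for the separation of charge. It reasoned that the primary carbon C7 would help. It also thought that the lactone ester group and the benzyl group would reduce the nucleophilicity of N5 slightly. What might offset that? The forecaster reasoned that polarised hydrogens on the carbons near nitrogen could stabilise the departing bromide. It assumed that this internal contact would lower the cost of charge separation. It thought bromide a good leaving group as well. The forecaster concluded with one expected figure for the free energy barrier. What of the bonds? The forecaster pictured a strongly polarised transition state, with the carbon-bromine bond stretched. It expected the new nitrogen-carbon bond to be fairly short, and it reasoned that the ring constraint would keep it short.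

All of that is expectation. What has to be known now is the height of the barrier. OrbMol v2 (a neural network potential) supplied both geometries and energies. Gas-phase free energy (low modes after Grimme, 1 atm and 298 K) is meant, measured from the path's first minimum. The computation gives a barrier that comes to 31.1 kcal/mol. The blind guess of 23.0 kcal/mol for the barrier lies 8.1 kcal/mol under the calculated value. What separates the two sides of the step in energy? Next comes a reaction energy of 18.2 kcal/mol from one end of the path to the other, with the products together as an ion pair. The path began from a single initial conformer.

How far have the two bonds changed at the saddle point? The Wiberg bond orders come from GFN2-xTB. The saddle point shows an N5-C7 bond order of 0.35 at the saddle beside a C7-Br8 bond order of 0.52. A bond order is one measure. What has to be known next is the distance itself. For the new bond, the product side has N5-C7 of length 1.53 Å at the product end of the path, and the saddle point has an N5-C7 distance of 2.00 Å at the saddle point. The forecast of 2.06 Å for N5-C7 is 0.06 Å longer than the calculated value. And the bond that breaks? The reactant side has C7-Br8 at 1.95 Å at the path's reactant end, and the saddle point has a C7-Br8 separation of 2.55 Å in the transition state. The guess of 2.58 Å for C7-Br8 is 0.03 Å longer than the calculated value. The potential imitates ωB97M-V/def2-TZVPD. The uphill reaction energy belongs to the gas phase. A polar solvent stabilises the ammonium and bromide ions, and there such a ring closure runs downhill.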